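The forecaster's first thought was that a ring of only four reacting atoms would make this an expensive step. The reactant is `O=CC(=O)NC(O)O`, and with labels it reads `O=[CH:3][C:8](=O)[NH:7]C(O)O`. The formyl carbon C3 is bonded to the amide carbonyl carbon C8, C8 is bonded to N7, and N7 bears H7 and the dihydroxymethyl group. The products are `O=[C:8]=[N:7]C(O)O` and `[CH2:3]=O`. Setting the drawings side by side, N7-H7 breaks, C8-C3 breaks and C3-H7 forms.

The forecaster reasoned that the hydrogen would have to sit in a sharply bent arrangement between nitrogen and carbon. It thought that a shift of this kind tied to the cleavage of a carbon-carbon bond should cost a great deal. The forecaster argued that two features might ease matters. It pictured the formyl group leaving with some acyl-anion character, and it judged the amide hydrogen to be fairly acidic. The dihydroxymethyl group on nitrogen was expected to change little about the nature of the step. The forecaster thought of related eliminations from amides and formyl compounds, and it guessed a barrier inside the range that it assumed for those.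

On geometry, the forecaster expected the carbon-carbon bond to be strongly stretched at the saddle point. It reasoned that the formyl fragment would need to turn its carbon toward the hydrogen, which it thought would require considerable detachment from the carbonyl carbon. The hydrogen was expected to be partly transferred, with the bond to nitrogen lengthened and the hydrogen lying between nitrogen and carbon. The forecaster concluded that the transition state should look like the products, and it called it late.

The RGD1 data set gives the saddle point and the energies: electronic energies at B3LYP-D3/TZVP in the gas phase, each side as the set optimised it, each molecule on its own. Ours, on the set's geometries, are the bond orders (Wiberg, IAO basis) and the IAO charges, at B3LYP-D3(BJ)/def2-SVP. The set assigned the saddle point to this reaction with a trained classifier, and it reports no path followed from it at a DFT level.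

The geometry of the four-membered reacting ring is the place to begin. For the carbon-carbon bond, the optimised saddle point has C8-C3 at 2.09 Å at the transition state. On that distance, the forecast of 2.05 Å for C8-C3 was 0.04 Å too short, which counts as a hit. The hydrogen comes next, and the same structure shows N7-H7 at 1.29 Å. The forecast of 1.30 Å for N7-H7 was 0.01 Å too long, which counts as a hit. The new bond to the formyl carbon completes the ring, with C3-H7 at 1.47 Å.

Bond orders say what these distances amount to. The two breaking bonds can be set beside each other: the bond order of N7-H7 at the transition state, 0.40, is larger than that of C8-C3, 0.31. The forming bond carries a C3-H7 bond order of 0.32 at the transition state, and the bond between nitrogen and the carbonyl carbon shows an N7-C8 bond order of 1.51.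

How far has each bond come between the reactant picture and the product picture? For the carbon-carbon bond, C8-C3 has made 66% of its change in bond order at the transition state. For the two bonds to hydrogen, N7-H7 has made 55% of its change in bond order, and C3-H7 has made 35% of its change in bond order. One comparison is given by the calculation: at the transition state, C3-H7 is less advanced than C8-C3. Over the set, the three forming and breaking bonds have made 52% of their change in bond order on average at the transition state, and the analysis adds a synchronicity of 0.84 at the transition state. As to where the saddle point lies between the two sides, the blind forecast that the transition state would be late does not hold: this is a central transition state.

That leaves the energies. For the two separate products, isocyanate and formaldehyde, the data set has a reaction energy that comes to 23.2 kcal/mol. The way back, from those two molecules to the amide, has a reverse barrier above the separate products that comes to 67.8 kcal/mol. In the forward direction the saddle point stands at a barrier of 91.0 kcal/mol above the reactant. Against this number, the blind forecast of 70.0 kcal/mol for the barrier was 21.0 kcal/mol too low.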